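The bonds to be made in `O=c1o[cH:4][cH:8][cH:6][cH:1]1.COC[C:5](C)=[CH2:3]>>COC[C@@:5]1(C)[C@H:1]2C(=O)O[C@H:4]([CH:8]=[CH:6]2)[CH2:3]1` are C1-C5 and C4-C3, and no bond is drawn as breaking outright. C1 is the ring carbon next to the carbonyl carbon of `O=c1[cH:1][cH:6][cH:8][cH:4]o1`, and C4 is the ring carbon bound to the ring oxygen; these two atoms lie at the ends of the chain C1, C6, C8, C4. In `[CH2:3]=[C:5](C)COC`, C5 carries the methyl and the methoxymethyl group, and C3 is the methylene end. C5-C3 drops to a single bond, C1-C6 drops to a single bond, C8-C4 drops to a single bond, and C6-C8 rises to a double bond. In `COC[C@:5]1(C)[CH2:3][C@H:4]2[CH:8]=[CH:6][C@@H:1]1C(=O)O2`, three two-atom bridges join C1 and C4: C6 and C8, C5 and C3, and the carbonyl carbon with the oxygen.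

As drawn, from left to right, this step is a Diels-Alder reaction of a 2-pyrone with an alkene.

The saddle point and the minima on both sides were optimised at B3LYP-D3(BJ)/def2-SVP in the gas phase; the other five levels here are single points on those structures. How high is this saddle point, how far does its barrier differ from level to level, and what does the reaction energy come to at each level?

The setting, unless another is named: electronic energy, B3LYP-D3(BJ)/def2-SVP, the gas phase; a barrier is measured from the separated molecules. For the saddle point as optimised, the calculation gives a barrier of 17.2 kcal/mol at B3LYP-D3(BJ)/def2-SVP in the gas phase, in electronic energy, above the separated molecules. The step as a whole carries a reaction energy of -26.3 kcal/mol at B3LYP-D3(BJ)/def2-SVP in the gas phase, in electronic energy, between the separate, relaxed molecules of the two sides.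

Now the first single point. Here the saddle point has a barrier of 17.4 kcal/mol at M06-2X/6-31G(d)//B3LYP-D3(BJ)/def2-SVP in the gas phase, in electronic energy, above the separated molecules. The step as a whole comes out with a reaction energy of -33.4 kcal/mol at M06-2X/6-31G(d)//B3LYP-D3(BJ)/def2-SVP in the gas phase, in electronic energy, between the separate, relaxed molecules of the two sides. Set against B3LYP-D3(BJ)/def2-SVP, M06-2X/6-31G(d)//B3LYP-D3(BJ)/def2-SVP moves the barrier, counted from the separated molecules, by 0.2 kcal/mol, which counts as about the same, both in electronic energy in the gas phase.

The second single point keeps that functional and changes the basis set. This single point assigns the saddle point a barrier of 21.0 kcal/mol at M06-2X/def2-TZVP//B3LYP-D3(BJ)/def2-SVP in the gas phase, in electronic energy, above the separated molecules. For the whole step it has a reaction energy of -27.5 kcal/mol at M06-2X/def2-TZVP//B3LYP-D3(BJ)/def2-SVP in the gas phase, in electronic energy, between the separate, relaxed molecules of the two sides. Set against B3LYP-D3(BJ)/def2-SVP, M06-2X/def2-TZVP//B3LYP-D3(BJ)/def2-SVP raises the barrier, counted from the separated molecules, by 3.8 kcal/mol, both in electronic energy in the gas phase.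

Another functional enters with the third single point. What stands at the saddle point now? The answer is a barrier of 21.7 kcal/mol at ωB97X-D/6-311+G(d,p)//B3LYP-D3(BJ)/def2-SVP in the gas phase, in electronic energy, above the separated molecules. The whole step carries a reaction energy of -30.2 kcal/mol at ωB97X-D/6-311+G(d,p)//B3LYP-D3(BJ)/def2-SVP in the gas phase, in electronic energy, between the separate, relaxed molecules of the two sides. Set against B3LYP-D3(BJ)/def2-SVP, ωB97X-D/6-311+G(d,p)//B3LYP-D3(BJ)/def2-SVP raises the barrier, counted from the separated molecules, by 4.5 kcal/mol, both in electronic energy in the gas phase.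

That functional returns with another basis set in the fourth single point. The saddle point here has a barrier of 23.8 kcal/mol at ωB97X-D/def2-TZVP//B3LYP-D3(BJ)/def2-SVP in the gas phase, in electronic energy, above the separated molecules. The whole step comes out with a reaction energy of -27.5 kcal/mol at ωB97X-D/def2-TZVP//B3LYP-D3(BJ)/def2-SVP in the gas phase, in electronic energy, between the separate, relaxed molecules of the two sides. Set against B3LYP-D3(BJ)/def2-SVP, ωB97X-D/def2-TZVP//B3LYP-D3(BJ)/def2-SVP raises the barrier, counted from the separated molecules, by 6.6 kcal/mol, both in electronic energy in the gas phase.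

The last single point uses a third functional on the basis set of the one just before it. Its saddle point has a barrier of 21.5 kcal/mol at ωB97M-V/def2-TZVP//B3LYP-D3(BJ)/def2-SVP in the gas phase, in electronic energy, above the separated molecules. For the whole step it has a reaction energy of -31.4 kcal/mol at ωB97M-V/def2-TZVP//B3LYP-D3(BJ)/def2-SVP in the gas phase, in electronic energy, between the separate, relaxed molecules of the two sides. Set against B3LYP-D3(BJ)/def2-SVP, ωB97M-V/def2-TZVP//B3LYP-D3(BJ)/def2-SVP raises the barrier, counted from the separated molecules, by 4.3 kcal/mol, both in electronic energy in the gas phase.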